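Begin with the drawn structures and look at what sits on the reacting atoms: `C=C[N:2]=[N+:8]=[N-:3].C1C[CH:9]=[C:5](C2OCCO2)C1>>C=C[N:2]1[N:8]=[N:3][C@:5]2(C3OCCO3)CCC[C@H:9]12`. On the left, N2 carries a vinyl group, and N3, at the other end of the three-nitrogen chain, carries no substituent. The partner is a cyclopentene: C9 bears one hydrogen, and C5 bears a five-membered ring with two oxygens, attached through the carbon between those oxygens.

Which atom goes to which? In the product, N2 is bonded to C9 and N3 to C5. Two bonds form, N2-C9 and N3-C5. C9-C5 drops to a single bond, and so does N2-N8. The new five-membered ring holds three nitrogens and two carbons, and it is fused to the carbon ring. As drawn, from left to right, this step is a 1,3-dipolar cycloaddition of an azide to an alkene.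

What can you ask of this step? How high is the barrier at the level of the geometries? What do other levels give on those geometries, and by how much do their barriers differ from it? The saddle point, with N2, N8, N3, C5 and C9 in a ring of five reacting atoms, and the minima on both sides were optimised at B3LYP-D3(BJ)/def2-SVP. Single points at M06-2X/6-31G(d) and ωB97X-D/def2-SVP use those geometries.

Here is the convention for what comes next: unless the sentence names something else, read every energy as electronic energy at B3LYP-D3(BJ)/def2-SVP in the gas phase and every barrier as measured from the separated molecules. At the geometry's own level, the calculation gives a barrier of 10.8 kcal/mol at B3LYP-D3(BJ)/def2-SVP in the gas phase, in electronic energy, above the separated molecules. And at the first single-point level? There you find a barrier of 15.5 kcal/mol at M06-2X/6-31G(d)//B3LYP-D3(BJ)/def2-SVP in the gas phase, in electronic energy, above the separated molecules. The second single-point level gives a barrier of 15.6 kcal/mol at ωB97X-D/def2-SVP//B3LYP-D3(BJ)/def2-SVP in the gas phase, in electronic energy, above the separated molecules.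

Now what about the product side? The geometry's own level puts the step at a -37.6 kcal/mol reaction energy at B3LYP-D3(BJ)/def2-SVP in the gas phase, in electronic energy, between the separate, relaxed molecules of the two sides. Next comes a -43.8 kcal/mol reaction energy at M06-2X/6-31G(d)//B3LYP-D3(BJ)/def2-SVP in the gas phase, in electronic energy, between the separate, relaxed molecules of the two sides. The third value is a -44.1 kcal/mol reaction energy at ωB97X-D/def2-SVP//B3LYP-D3(BJ)/def2-SVP in the gas phase, in electronic energy, between the separate, relaxed molecules of the two sides.

Back to the barriers, and now you set each single-point level beside the geometry's own level, in the same order. In electronic energy in the gas phase, the change from B3LYP-D3(BJ)/def2-SVP to M06-2X/6-31G(d)//B3LYP-D3(BJ)/def2-SVP raises the barrier, counted from the separated molecules, by 4.7 kcal/mol. For the second, in electronic energy in the gas phase, the change from B3LYP-D3(BJ)/def2-SVP to ωB97X-D/def2-SVP//B3LYP-D3(BJ)/def2-SVP raises the barrier, counted from the separated molecules, by 4.8 kcal/mol.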